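`O=c1o[cH:4][cH:8][cH:7][cH:3]1.C/[CH:6]=[CH:2]/C>>C[C@@H:6]1[C@H:3]2C(=O)O[C@H:4]([CH:8]=[CH:7]2)[C@H:2]1C`

`O=c1o[cH:4][cH:8][cH:7][cH:3]1.C/[CH:2]=[CH:6]/C(F)(F)F>>C[C@@H:2]1[C@@H:4]2OC(=O)[C@@H:3]([CH:7]=[CH:8]2)[C@H:6]1C(F)(F)F`

The two reactions shown share their class: either one, taken from left to right as drawn, is a Diels-Alder reaction of a 2-pyrone with an alkene.

The same pyrone stands on the left-hand side of both reactions, and in both the alkene carries a methyl group on C2. In the methyl member, the alkene has another methyl group on C6; in the trifluoromethyl member, C6 carries a trifluoromethyl group. That is the one change between the members. Each right-hand side is a single molecule, a bicycle: an all-carbon six-membered ring crossed by the ester bridge of the old pyrone. In both members, two bonds form: C3-C6 and C4-C2. C3 is the ring carbon bonded to the carbonyl carbon, and C4 the ring carbon bonded to the ring oxygen. No bond is gone outright, but three double bonds are gone as double bonds: C3-C7 drops to a single bond, C8-C4 drops to a single bond, and C6-C2 drops to a single bond. C7-C8 rises to a double bond. The changed group sits directly on an atom whose bonds change. On the left-hand side, C6 is one end of the alkene double bond; on the right-hand side, C6 is a ring carbon, bonded to C2 and, through a new bond, to C3.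

Right-hand side less left-hand side, taken between the separate, relaxed molecules of the two sides: that is either member's reaction energy; the four reaction energies are electronic energies, computed at B3LYP-D3(BJ)/def2-SVP; the same structures, those optimised in the gas phase, are used in both media; reaction energies are ranked with their signs, the more negative being the lower, and not ranked at 1.0 kcal/mol or less apart. The methyl member has a reaction energy of -25.1 kcal/mol in the gas phase, the trifluoromethyl member one of -27.2 kcal/mol, so that the trifluoromethyl member lies 2.1 kcal/mol lower. In a conductor-like polarizable continuum model of toluene the reaction energy of the methyl member is -24.9 kcal/mol and that of the trifluoromethyl member -26.5 kcal/mol; the difference comes to 1.6 kcal/mol, and the lower value belongs to the trifluoromethyl member. Run the trifluoromethyl member's reaction forwards and the methyl member's backwards, on paper: the energy of that exchange is the trifluoromethyl member's reaction energy less the methyl member's. On going from the gas phase to the conductor-like model of toluene the reaction energy of the methyl member shifts by +0.2 kcal/mol, the one of the trifluoromethyl member by +0.7 kcal/mol; the difference was -2.1 kcal/mol and becomes -1.6 kcal/mol: a change of 0.5 kcal/mol. Within the class (168 counted pairs from 123 reactions), signs aside, the median is 0.5 kcal/mol for a reaction energy's shift and 0.2 kcal/mol for a difference's change, and 0.4 kcal/mol bounds the change in eight pairs out of ten; 118 pairs can be ranked in the gas phase, and in the conductor-like model of toluene the ranking is unchanged in 115, reversed in none and lost, as too close, in 3; the pairs counted for the class include this pair. If a further pair from the class is to be judged, carry the difference in the gas phase over unchanged; eight times out of ten the difference in the conductor-like model of toluene lies within 0.4 kcal/mol of that; of the 118 ranked pairs the ranking survives in 115; for a single reaction energy the median shift is 0.5 kcal/mol: at least twice a difference's 0.2 kcal/mol; what is measured is the change of medium, not the error of the continuum model. Carried over unchanged, this pair's difference would be off by 0.5 kcal/mol, outside the 0.4 kcal/mol allowed; the ranking is the same both times: the trifluoromethyl member lies lower in the gas phase and in the conductor-like model of toluene.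

How often such an estimate holds was counted on some computed cases of the class; for further cases it may hold less often.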